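`CC(=O)Oc1ccc[n:2][c:8]1[N:5]=[N+:9]=[N-:1]>>CC(=O)Oc1ccc[n:2]2[c:8]1[n:5][n:9][n:1]2`

`CCc1ccc[n:2][c:8]1[N:5]=[N+:9]=[N-:1]>>CCc1ccc[n:2]2[c:8]1[n:5][n:9][n:1]2`

The pair shown is made of two reactions of a single class: each time, from left to right as drawn, an azide-tetrazole ring closure.

Both reactions share one core: a pyridine ring with ring nitrogen N2, whose neighbouring carbon C8 carries an azide chain that is attached through N5, continues to N9 and ends at N1. The left-hand side of each reaction is this open azide, with a formal plus charge on N9 and a formal minus charge on N1. The right-hand side of each is a single molecule with no formal charges, in which a five-membered ring shares an edge with the six-membered ring. The new ring runs through N2, C8, N5, N9 and N1. One new bond closes it: N2-N1 forms. No connection between two atoms is lost. C8-N5 gains double-bond character. The one group that changes is the substituent on the ring carbon next to C8. In the acetoxy member, that carbon bears the acetoxy group, joined through its oxygen; in the ethyl member, it bears the ethyl group. On both sides of each reaction, the group stands on that same carbon, next to C8, one of the atoms whose bonds change.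

Neither the kind of energy nor the medium changes: each number is an electronic reaction energy in the gas phase; which member has the lower, that is the more negative, reaction energy is said only for differences above 1.0 kcal/mol; for both members the reaction energy is taken between the reactant and the product, each at its lowest located minimum, right-hand side less left-hand side; the structures of reactants and products were optimised once, at B3LYP-D3(BJ)/def2-SVP, and both levels use them.

The reaction energies at B3LYP-D3(BJ)/def2-SVP are 2.0 kcal/mol (the acetoxy member) and -0.3 kcal/mol (the ethyl member): the ethyl member is lower in reaction energy by 2.3 kcal/mol.

For the reaction energy at B3LYP-D3(BJ)/def2-TZVP the calculation returns 1.9 kcal/mol for the acetoxy member and -0.4 kcal/mol for the ethyl member; the ethyl member's reaction energy is the lower of the two, by 2.3 kcal/mol.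

Run the ethyl member's reaction forwards and the acetoxy member's backwards, on paper: the energy of that exchange is the ethyl member's reaction energy less the acetoxy member's.

Between B3LYP-D3(BJ)/def2-SVP and B3LYP-D3(BJ)/def2-TZVP the shifts in reaction energy are -0.1 kcal/mol for the acetoxy member, -0.1 kcal/mol for the ethyl member; the difference is -2.3 kcal/mol both times: unchanged to the tenth.

For this class the count runs over 447 pairs, which draw on 391 reactions: this change of level shifts a reaction energy by 0.1 kcal/mol and the difference within a pair by 0.1 kcal/mol, median sizes; in eight pairs out of ten the difference changes by at most 0.3 kcal/mol; ranking is possible at B3LYP-D3(BJ)/def2-SVP for 162 pairs: at B3LYP-D3(BJ)/def2-TZVP the ranking comes out the same in 153, opposite in none, too close to call in 9; this pair is one of the pairs counted for the class.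

For one more pair from the class, the difference at B3LYP-D3(BJ)/def2-SVP serves as the estimate at B3LYP-D3(BJ)/def2-TZVP, to within 0.3 kcal/mol eight times out of ten; of the 162 ranked pairs the ranking survives in 153; for a single reaction energy the median shift, 0.1 kcal/mol, is not above the 0.1 kcal/mol by which a difference changes; what is measured is the change of level, not the error of either level.

In this pair the difference is the same to the tenth at both settings, within the rule's 0.3 kcal/mol; at B3LYP-D3(BJ)/def2-SVP as at B3LYP-D3(BJ)/def2-TZVP, the lower reaction energy belongs to the ethyl member.

How often such an estimate holds was counted on some computed cases of the class; for further cases it may hold less often.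

With the geometries unchanged, a better level, ωB97M-V/def2-TZVP, gives reaction energies of -3.8 kcal/mol for the acetoxy member and -6.1 kcal/mol for the ethyl member. In electronic energy the step for the acetoxy member is therefore downhill, not uphill.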